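Let us write the step across the board: `O=c1o[cH:5][cH:4][cH:7][cH:3]1.C/[CH:8]=[CH:6]/C=O>>C[C@@H:8]1[C@@H:3]2C(=O)O[C@@H:5]([CH:4]=[CH:7]2)[C@H:6]1C=O`. The bonds to make are C3-C8 and C5-C6, two new bonds, and nothing in the drawing breaks. C8-C6 drops to a single bond, C3-C7 and C4-C5 each drop to a single bond, and C7-C4 rises to a double bond. C3 and C5 end up as bridgeheads, joined by the ester bridge, by the new double bond C7-C4 and by the pair C8 and C6. C8 keeps its methyl group and C6 its formyl group.

As drawn, from left to right, this step is a Diels-Alder reaction of a 2-pyrone with an alkene.

We locate the saddle point and the minima on both sides at B3LYP-D3(BJ)/def2-SVP in the gas phase. The saddle point has the s-cis shape: the carbonyl group on C6, which does not react, has its oxygen on the same side of its bond to C6 as the double bond C8-C6. Every other level we look at is a single point on those structures. So two questions go up on the board. How high is the barrier at each level? And how far does each number sit from the one at the level of the optimisation?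

The level is B3LYP-D3(BJ)/def2-SVP in the gas phase and the energies are given in electronic energy, unless something else is named; a barrier is counted from the separated molecules. We start there: the calculation gives a barrier of 14.3 kcal/mol above the separated molecules, in electronic energy at B3LYP-D3(BJ)/def2-SVP in the gas phase, and for the whole step a reaction energy between the separate, relaxed molecules of the two sides, in electronic energy at B3LYP-D3(BJ)/def2-SVP in the gas phase that comes to -20.6 kcal/mol.

Now we take the level whose name shares its functional with ours. Its single point returns a barrier of 26.0 kcal/mol above the separated molecules, in electronic energy at B3LYP/6-31G(d)//B3LYP-D3(BJ)/def2-SVP in the gas phase, beside a reaction energy between the separate, relaxed molecules of the two sides, in electronic energy at B3LYP/6-31G(d)//B3LYP-D3(BJ)/def2-SVP in the gas phase that comes to -10.3 kcal/mol. Set against B3LYP-D3(BJ)/def2-SVP, B3LYP/6-31G(d)//B3LYP-D3(BJ)/def2-SVP raises the barrier, counted from the separated molecules, by 11.7 kcal/mol, both in electronic energy in the gas phase.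

What about another functional on the basis set of the optimisation? Here we read a barrier of 11.2 kcal/mol above the separated molecules, in electronic energy at PBE0-D3(BJ)/def2-SVP//B3LYP-D3(BJ)/def2-SVP in the gas phase, along with a reaction energy between the separate, relaxed molecules of the two sides, in electronic energy at PBE0-D3(BJ)/def2-SVP//B3LYP-D3(BJ)/def2-SVP in the gas phase that comes to -30.8 kcal/mol. Set against B3LYP-D3(BJ)/def2-SVP, PBE0-D3(BJ)/def2-SVP//B3LYP-D3(BJ)/def2-SVP lowers the barrier, counted from the separated molecules, by 3.1 kcal/mol, both in electronic energy in the gas phase.

Three levels remain, and they share one basis set. The first of them provides a barrier of 18.3 kcal/mol above the separated molecules, in electronic energy at M06-2X/def2-TZVP//B3LYP-D3(BJ)/def2-SVP in the gas phase, and with it a reaction energy between the separate, relaxed molecules of the two sides, in electronic energy at M06-2X/def2-TZVP//B3LYP-D3(BJ)/def2-SVP in the gas phase that comes to -22.6 kcal/mol. Set against B3LYP-D3(BJ)/def2-SVP, M06-2X/def2-TZVP//B3LYP-D3(BJ)/def2-SVP raises the barrier, counted from the separated molecules, by 4.0 kcal/mol, both in electronic energy in the gas phase.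

We write the second one underneath: the calculation has a barrier of 18.8 kcal/mol above the separated molecules, in electronic energy at ωB97M-V/def2-TZVP//B3LYP-D3(BJ)/def2-SVP in the gas phase, and a reaction energy between the separate, relaxed molecules of the two sides, in electronic energy at ωB97M-V/def2-TZVP//B3LYP-D3(BJ)/def2-SVP in the gas phase that comes to -26.2 kcal/mol. Set against B3LYP-D3(BJ)/def2-SVP, ωB97M-V/def2-TZVP//B3LYP-D3(BJ)/def2-SVP raises the barrier, counted from the separated molecules, by 4.5 kcal/mol, both in electronic energy in the gas phase.

And the third? On the same structures we find a barrier of 22.0 kcal/mol above the separated molecules, in electronic energy at ωB97X-D/def2-TZVP//B3LYP-D3(BJ)/def2-SVP in the gas phase, next to a reaction energy between the separate, relaxed molecules of the two sides, in electronic energy at ωB97X-D/def2-TZVP//B3LYP-D3(BJ)/def2-SVP in the gas phase that comes to -22.3 kcal/mol. Set against B3LYP-D3(BJ)/def2-SVP, ωB97X-D/def2-TZVP//B3LYP-D3(BJ)/def2-SVP raises the barrier, counted from the separated molecules, by 7.7 kcal/mol, both in electronic energy in the gas phase.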